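We begin at the frontier orbitals, and for that we put the two molecules on the board: partner A is `C=C/C(C)=[C:8](/[O-:1])[NH+:3]1CCCC1`, which bears O1, N3, H3 and C8, and partner B is `[OH2:4]`, which bears O4 and H4. As a convention for the whole board, unless something else is named, an energy here is an electronic energy at B3LYP-D3(BJ)/ma-def2-SVP (with p functions on hydrogen) in a conductor-like polarizable continuum model of water and a barrier is counted from the separated molecules; the geometries were optimised in that medium too. On our energy axis we mark the HOMO of partner A at -4.9 eV and the LUMO of partner A at -0.4 eV. Beside them we mark the HOMO of partner B at -8.8 eV and the LUMO of partner B at 1.2 eV. Pairing these levels across the two columns, the gap from the HOMO of partner A to the LUMO of partner B, 6.1 eV, is smaller than the gap from the HOMO of partner B to the LUMO of partner A, 8.4 eV. Which partner gives electrons once the reaction is under way? We keep that question open and draw the whole step: `C=C/C(C)=[C:8](\[NH+:3]1CCCC1)[O-:1].[OH2:4]>>C=C/C(C)=[C:8](\[N:3]1CCCC1)[OH:1].[OH2:4]`.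

As drawn, from left to right, this step is a proton transfer step of an addition of a nitrogen nucleophile to a heterocumulene (the proton moves in the zwitterion over one relay molecule).

Let us read the left side. N3 sits in a five-membered ring, carries H3 and bears a formal positive charge. C8 joins N3 to O1, which bears a formal negative charge. C8 is also double-bonded to a carbon with a methyl group and a vinyl group, and these stay as drawn on both sides. On the right, N3 is neutral and O1 carries the former H4. Four bonds are in play: H3-O4 and O1-H4 form, while H3-N3 and O4-H4 break. Partner B passes H4 to O1 and receives H3 from N3. Does each proton move in a stage of its own, or does one passage carry both?

The path runs in one stage, and its transition state has a single imaginary frequency of 454i cm-1. How long are the four bonds there? The optimised structure has H3-O4 at 1.40 Å and O1-H4 at 1.09 Å and H3-N3 at 1.15 Å and O4-H4 at 1.38 Å at the transition state. For comparison, the starting bonds are H3-N3 at 1.04 Å at the reactant end of the path and O4-H4 at 1.00 Å. The new bonds end as H3-O4 at 0.99 Å at the product end of the path and O1-H4 at 0.98 Å.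

To ask how far each bond has come, we need a yardstick. By bond order is meant the Wiberg bond order in the IAO basis, by charge the IAO charge. O1-H4 stands at 68% of its change in bond order at the transition state, and H3-O4 stands at 32% of its change in bond order. O4-H4 stands at 66% of its change in bond order, and H3-N3 stands at 31% of its change in bond order. How do the changes run along the path? Along the path O4-H4 changes before H3-N3, and along the path H3-O4 and H3-N3 change together. Where does the transition state lie between the two ends? The four forming and breaking bonds have made 49% of their change in bond order on average at the transition state, and this is a central transition state.

Now back to our open question of the electrons. Partner A has given up 0.18 e of charge at the transition state, and partner B has taken up 0.18 e of charge at the transition state.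

What does it cost to bend each partner into this shape, and how high is the pass? In the calculation, the electronic distortion energy of partner A at B3LYP-D3(BJ)/ma-def2-SVP (with p functions on hydrogen) in a conductor-like polarizable continuum model of water, 12.9 kcal/mol, is smaller than that of partner B, 45.6 kcal/mol. Opposite these costs we write an electronic interaction energy of -54.7 kcal/mol between the two distorted partners at the transition state at B3LYP-D3(BJ)/ma-def2-SVP (with p functions on hydrogen) in a conductor-like polarizable continuum model of water. For the step itself, the calculation gives a 3.9 kcal/mol barrier in electronic energy above the separated molecules at B3LYP-D3(BJ)/ma-def2-SVP (with p functions on hydrogen) in a conductor-like polarizable continuum model of water. Where does the step end? As computed, it ends with a reaction energy that comes to -1.3 kcal/mol in electronic energy between the separate, relaxed molecules of the two sides at B3LYP-D3(BJ)/ma-def2-SVP (with p functions on hydrogen) in a conductor-like polarizable continuum model of water.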